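Let us put the step on the board: `CC(C)(c1ccc(Cl)cc1)[C:3]#[CH:5].C[S:7][OH:1]>>CC(C)(c1ccc(Cl)cc1)[C:3](=[CH2:5])[S@:7](C)=[O:1]`. C3 carries a carbon with two methyl groups and a chlorophenyl ring, and C5, the other end of the triple bond, carries one hydrogen. S7 carries a methyl group and O1, and O1 carries H1. Reading across to the product, we see that C5-H1 and C3-S7 form and O1-H1 breaks. H1 ends up on the terminal carbon, and O1 stays on sulfur.

As drawn, from left to right, this step is a syn addition of a sulfenic acid to an alkyne over five centres, giving the vinyl sulfoxide.

Two questions go on the board. How high is the saddle point of this step, and how large is the reaction energy? And how far do those two numbers differ from one level of theory to another?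

The saddle point and the minima on both sides are optimised at B3LYP-D3(BJ)/def2-SVP in gas phase, and every other level we take up is a single point on those geometries. Unless something else is named, an energy here is an electronic energy at B3LYP-D3(BJ)/def2-SVP in the gas phase and a barrier is counted from the separated molecules. For the step as drawn, the calculation gives a barrier of 3.4 kcal/mol above the separated molecules, in electronic energy at B3LYP-D3(BJ)/def2-SVP in the gas phase. Across the whole step we write down a -27.5 kcal/mol reaction energy between the separate, relaxed molecules of the two sides, in electronic energy at B3LYP-D3(BJ)/def2-SVP in the gas phase.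

Now we keep the geometries and change the level. We begin with the basis set as it was, and here we find a barrier of 14.0 kcal/mol above the separated molecules, in electronic energy at B3LYP/def2-SVP//B3LYP-D3(BJ)/def2-SVP in the gas phase. For the whole step we have a -16.4 kcal/mol reaction energy between the separate, relaxed molecules of the two sides, in electronic energy at B3LYP/def2-SVP//B3LYP-D3(BJ)/def2-SVP in the gas phase. Set against B3LYP-D3(BJ)/def2-SVP, B3LYP/def2-SVP//B3LYP-D3(BJ)/def2-SVP raises the barrier, counted from the separated molecules, by 10.6 kcal/mol; both barriers are in electronic energy in the gas phase.

Let us turn to another functional and another basis set, where the saddle point comes out with a barrier of 11.5 kcal/mol above the separated molecules, in electronic energy at M06-2X/6-311+G(d,p)//B3LYP-D3(BJ)/def2-SVP in the gas phase. The step as a whole carries a -21.4 kcal/mol reaction energy between the separate, relaxed molecules of the two sides, in electronic energy at M06-2X/6-311+G(d,p)//B3LYP-D3(BJ)/def2-SVP in the gas phase. Set against B3LYP-D3(BJ)/def2-SVP, M06-2X/6-311+G(d,p)//B3LYP-D3(BJ)/def2-SVP raises the barrier, counted from the separated molecules, by 8.1 kcal/mol; both barriers are in electronic energy in the gas phase.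

Next comes a change in the basis set alone, and we read a barrier of 10.3 kcal/mol above the separated molecules, in electronic energy at M06-2X/def2-TZVP//B3LYP-D3(BJ)/def2-SVP in the gas phase. Beside it goes a -27.9 kcal/mol reaction energy between the separate, relaxed molecules of the two sides, in electronic energy at M06-2X/def2-TZVP//B3LYP-D3(BJ)/def2-SVP in the gas phase. Set against B3LYP-D3(BJ)/def2-SVP, M06-2X/def2-TZVP//B3LYP-D3(BJ)/def2-SVP raises the barrier, counted from the separated molecules, by 6.9 kcal/mol; both barriers are in electronic energy in the gas phase.

We hold that basis set for the last two levels. With ωB97X-D/def2-TZVP we write a barrier of 10.2 kcal/mol above the separated molecules, in electronic energy at ωB97X-D/def2-TZVP//B3LYP-D3(BJ)/def2-SVP in the gas phase. The whole step comes with a -31.9 kcal/mol reaction energy between the separate, relaxed molecules of the two sides, in electronic energy at ωB97X-D/def2-TZVP//B3LYP-D3(BJ)/def2-SVP in the gas phase. Set against B3LYP-D3(BJ)/def2-SVP, ωB97X-D/def2-TZVP//B3LYP-D3(BJ)/def2-SVP raises the barrier, counted from the separated molecules, by 6.8 kcal/mol; both barriers are in electronic energy in the gas phase.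

That leaves one level, where the saddle point carries a barrier of 9.6 kcal/mol above the separated molecules, in electronic energy at ωB97M-V/def2-TZVP//B3LYP-D3(BJ)/def2-SVP in the gas phase. For the step from end to end we note a -30.8 kcal/mol reaction energy between the separate, relaxed molecules of the two sides, in electronic energy at ωB97M-V/def2-TZVP//B3LYP-D3(BJ)/def2-SVP in the gas phase. Set against B3LYP-D3(BJ)/def2-SVP, ωB97M-V/def2-TZVP//B3LYP-D3(BJ)/def2-SVP raises the barrier, counted from the separated molecules, by 6.2 kcal/mol; both barriers are in electronic energy in the gas phase.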